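Study notes on one step, starting from the structures: `c1cc([C:6]2=[CH:7][CH:4]=[CH:2][CH2:11][CH2:13]2)ccn1.[CH:3]#[CH:9]>>c1cc(-[c:6]2[cH:13][cH:11][cH:2][cH:4][cH:7]2)ccn1.[CH2:3]=[CH2:9]`. Partner A is `[CH:4]1=[CH:2][CH2:11][CH2:13][C:6](c2ccncc2)=[CH:7]1`, which bears C2, C4, H13, C6, C7, H11, C11 and C13, and partner B is `[CH:3]#[CH:9]`, which bears C3 and C9. The ring of partner A carries a pyridine ring on C6, joined through the carbon opposite the ring nitrogen. C6 is bonded to C13, and C13 is bonded to C11. These two neighbouring ring carbons hold the hydrogens that have to move: H13 sits on C13 and H11 sits on C11. C6-C7 and C4-C2 are drawn double in partner A. Partner B carries only a hydrogen on each of C3 and C9.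

As drawn, from left to right, this step is a transfer of two hydrogens from a cyclohexadiene to an alkyne, drawn as one step.

Two bonds form, H11-C3 and H13-C9, and two break, H11-C11 and C13-H13. On the product side the ring is drawn as a benzene ring, still carrying the pyridine ring, and C3-C9 is drawn double. That leaves my open questions. Do the two hydrogens travel as a pair, or does one cross while the other waits? How far has each bond come at the saddle point? Which partner gives electrons? What does it cost to bend each partner into shape? How high is the climb, and where does the step end?

Start with the path. The path has a single stage. Of the bonds being made, along the path H11-C3 and H13-C9 change together. Of the bonds being broken, along the path H11-C11 and C13-H13 change together.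

Now the geometry of the crossing. The saddle point shows lengths of 1.50 Å for H11-C3 and 1.52 Å for H13-C9 and 1.26 Å for H11-C11 and 1.24 Å for C13-H13 at the transition state. For scale, the start of the path has H11-C11 measuring 1.10 Å at the reactant end of the path and C13-H13 measuring 1.11 Å. The finished molecules have H11-C3 measuring 1.09 Å at the product end of the path and H13-C9 measuring 1.09 Å.

How far has each bond come? For this, the charges are IAO charges and the bond orders are of Wiberg's kind, in the IAO basis, at B3LYP-D3(BJ)/def2-SVP. On the forming side, the bond order of H11-C3 at the transition state, 0.33, and that of H13-C9, 0.31, are about the same. On the breaking side, the bond order of H11-C11 at the transition state, 0.60, and that of C13-H13, 0.62, are about the same. And the carbon frame? In the ring and in partner B the calculation has a C6-C7 bond order of 1.62 at the transition state, a C11-C13 bond order of 1.11 and a C3-C9 bond order of 2.48. Where between the two ends does this put the saddle point? On average the four forming and breaking bonds stand at 34% of their change in bond order, and the transition state is early.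

Next, the electrons. Partner A has given up 0.10 e of charge at the transition state, and partner B has taken up 0.10 e of charge at the transition state. On one of the receiving carbons, the start of the path has C3 with a charge of -0.19 e at the reactant end of the path, and the saddle point has C3 with a charge of -0.23 e at the transition state.

Then the energies. The setting, unless another is named: electronic energy, ωB97M-V/def2-TZVP//B3LYP-D3(BJ)/def2-SVP, the gas phase, with a barrier measured from the separated molecules. What does the bending cost each partner? Here, the electronic distortion energy of partner A at B3LYP-D3(BJ)/def2-SVP in the gas phase, 23.6 kcal/mol, is larger than that of partner B, 13.8 kcal/mol. Between the bent partners the calculation has an electronic interaction energy of -15.2 kcal/mol between the two distorted partners at the transition state at B3LYP-D3(BJ)/def2-SVP in the gas phase.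

How high is the climb? The step comes out with a barrier that comes to 32.9 kcal/mol above the separated molecules, in electronic energy at ωB97M-V/def2-TZVP//B3LYP-D3(BJ)/def2-SVP in the gas phase. Where does it end? The two sides of the drawn reaction are separated by a -49.7 kcal/mol reaction energy between the separate, relaxed molecules of the two sides, in electronic energy at ωB97M-V/def2-TZVP//B3LYP-D3(BJ)/def2-SVP in the gas phase.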